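Reading the drawing, an acetyl group sits right next to a ketene in one molecule, and a trifluoromethyl group and a phenyl group sit on the two ends of an imine in the other: `C[C:6](=[O:2])[CH:5]=[C:9]=[O:7].FC(F)(F)/[N:1]=[CH:3]/c1ccccc1>>C[C:6]1=[CH:5][C:9](=[O:7])[N:1](C(F)(F)F)[C@H:3](c2ccccc2)[O:2]1`.

The step drawn here, read from left to right, is a [4+2] cycloaddition of an alpha-oxoketene with an imine to a 2,3-dihydro-1,3-oxazin-4-one.

In the alpha-oxoketene `C[C:6](=[O:2])[CH:5]=[C:9]=[O:7]`, C5 carries one hydrogen and links the acetyl carbon C6, with its oxygen O2, to the ketene carbon C9, whose double-bonded oxygen is O7. In the imine `FC(F)(F)/[N:1]=[CH:3]/c1ccccc1`, the trifluoromethyl group is on the nitrogen N1 and the phenyl group on the carbon C3, drawn on opposite sides of the C3-N1 double bond. The right side is one molecule, `CC1=CC(=O)N(C(F)(F)F)[C@H](c2ccccc2)O1`, built on a six-membered ring.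

Two bonds are new on the product side: O2-C3 joins the acetyl oxygen to the imine carbon, and C9-N1 joins the ketene carbon to the imine nitrogen. The rest of the change lies in the bonds between atoms that were already joined. C3-N1 drops to a single bond, O2-C6 drops to a single bond, and C5-C9 drops to a single bond, while C6-C5 rises to a double bond. Every atom of both starting molecules stands in the product. C9 is now a carbonyl carbon bonded to N1, and O2 is a ring oxygen bridging C6 and C3. C3 is a stereocentre in the product, drawn as one enantiomer.

Both reaction energies are differences between the separate, relaxed molecules of the two sides, product side less reactant side; the level is B3LYP-D3(BJ)/def2-SVP in the gas phase, for geometries and harmonic frequencies too; in this class two molecules become one; each species counts as an ideal gas at 1 atm, 298.15 K. In electronic energy the reaction energy is -32.5 kcal/mol, in free energy -12.8 kcal/mol: this step's correction comes to +19.7 kcal/mol. +16.1 kcal/mol is the entropy term by itself: two freely moving molecules have become one, which trades translation and rotation for vibration; the rest of the correction, +3.6 kcal/mol, is zero-point energy and thermal enthalpy. Class aside, over 22,021 computed steps in which two molecules become one, none larger than 28 non-hydrogen atoms, the median correction is +18.1 kcal/mol, four in five from +16.1 kcal/mol to +19.7 kcal/mol; for a similar step of a class not counted here: add 18.1 kcal/mol to its electronic reaction energy; margin 2.0 kcal/mol. That margin comes from the classes counted, most of them cycloadditions, and does not hold for every class: many steps that join two molecules add only about 15 kcal/mol. Within the class, over 40 counted steps, the correction has its median at +20.2 kcal/mol; +19.5 kcal/mol to +21.1 kcal/mol holds four of five; the step told here stands inside that range. Knowing the class sharpens the estimate: add 20.2 kcal/mol to the electronic reaction energy of a further step to reach the one in free energy, margin 0.9 kcal/mol (how far that range reaches from its median); a margin here is on the correction alone, not on the reaction energy's own accuracy. Worked on this step, the rule by the count of molecules gives -14.4 kcal/mol; computed: -12.8 kcal/mol; 1.6 kcal/mol apart, inside the count's margin of 2.0 kcal/mol. The class's rule yields -32.5 kcal/mol plus 20.2 kcal/mol, that is -12.3 kcal/mol, and leaves 0.5 kcal/mol to the computed -12.8 kcal/mol: inside the class's margin of 0.9 kcal/mol; here the class's rule comes nearer.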